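On seeing the structures, the forecaster thought of the chain of three nitrogens as the unusually reactive part. The step under discussion is `COC(=O)[N-:5]/[N+:3](C)=[N:9]/C.N#CC[CH:2]=[CH2:1]>>COC(=O)[N:5]1[N:3](C)[N:9](C)[C@@H:2](CC#N)[CH2:1]1`. The step drawn here, read from left to right, is a 1,3-dipolar cycloaddition of an azimine to an alkene. Partner A is `C/[N:9]=[N+:3](\C)[N-:5]C(=O)OC`, which bears N3, N5 and N9, and partner B is `[CH2:1]=[CH:2]CC#N`, which bears C1 and C2.

The structures can be read directly. N5 carries the negative formal charge and the ester group. N3 carries the positive formal charge and a methyl group, and it is joined by a double bond to N9, which bears a methyl group of its own. In the alkene, the cyanomethyl group stands on C2, while C1 is the terminal methylene carbon. Two bonds form, N9-C2 and N5-C1, and they close a ring of five atoms. N9-N3 and C2-C1 each drop to a single bond. The product is `COC(=O)[N:5]1[CH2:1][C@H:2](CC#N)[N:9](C)[N:3]1C`, in which N5 keeps the ester group and C2 keeps the cyanomethyl group. The path discussed here is the exo one.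

The forecaster reasoned that one saturated carbon would insulate the cyano group from the double bond. It judged the alkene to be an unactivated partner. The forecaster argued that the lone pairs on the terminal nitrogens would make the dipole reactive. It assumed that the ester group would delocalize the charge on N5 only moderately. The forecaster concluded that the barrier should sit somewhat below those of the most sluggish unactivated alkenes.

For the forming bonds, the forecaster reasoned that the open terminal carbon C1 would pair with the more nucleophilic N5 and give the shorter distance. The forecaster expected N9-C2 to be the longer one, because the cyanomethyl group on C2 would resist its approach. It pictured a partly formed ring and moderately distorted partners, so it expected a central transition state.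

The calculation takes up these questions one at a time, starting with the energy. The convention for what follows needs stating: the level is ωB97X-D/def2-TZVP//B3LYP-D3(BJ)/def2-SVP in the gas phase and the energies are given in electronic energy with zero-point energy, unless something else is named; a barrier is counted from the complex of the two partners. The saddle point of this path has a single imaginary frequency of 351i cm-1. How high is the climb to it? The climb comes out as a 19.7 kcal/mol barrier in electronic energy with zero-point energy above the complex of the two partners at ωB97X-D/def2-TZVP//B3LYP-D3(BJ)/def2-SVP in the gas phase. The blind forecast of 18.0 kcal/mol for the barrier in electronic energy with zero-point energy above the complex of the two partners at ωB97X-D/def2-TZVP//B3LYP-D3(BJ)/def2-SVP in the gas phase lies 1.7 kcal/mol under the calculated value and counts as a hit.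

Across the whole step, the computed profile ends at a reaction energy of -29.2 kcal/mol in electronic energy with zero-point energy between the minima at the two ends of the path at ωB97X-D/def2-TZVP//B3LYP-D3(BJ)/def2-SVP in the gas phase.

What does it cost to bend each partner into its shape at the saddle point? The electronic distortion energy of partner A at B3LYP-D3(BJ)/def2-SVP in the gas phase, 14.1 kcal/mol, is larger than that of partner B, 9.0 kcal/mol. Set beside these distortions is an electronic interaction energy of -22.5 kcal/mol between the two distorted partners at the transition state at B3LYP-D3(BJ)/def2-SVP in the gas phase.

The frontier orbitals come next. Partner A has the HOMO of partner A at -6.2 eV at B3LYP-D3(BJ)/def2-SVP and the LUMO of partner A at -1.3 eV at B3LYP-D3(BJ)/def2-SVP. Partner B has the HOMO of partner B at -7.9 eV at B3LYP-D3(BJ)/def2-SVP and the LUMO of partner B at -0.5 eV at B3LYP-D3(BJ)/def2-SVP. The gap from the HOMO of partner B to the LUMO of partner A at B3LYP-D3(BJ)/def2-SVP, 6.6 eV, is larger than the gap from the HOMO of partner A to the LUMO of partner B at B3LYP-D3(BJ)/def2-SVP, 5.7 eV.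

Now the geometry of the two forming bonds. The optimised structure has N9-C2 at 2.17 Å at the transition state, against N9-C2 at 1.47 Å at the product end of the path. The blind forecast of 2.35 Å for N9-C2 at the transition state is 0.18 Å longer than the calculated value. The second forming bond appears as N5-C1 at 2.10 Å, against N5-C1 at 1.47 Å at the product end of the path. The blind forecast of 2.20 Å for N5-C1 at the transition state is 0.10 Å longer than the calculated value and counts as a hit. N5-C1 at the transition state, 2.10 Å, is shorter than N9-C2, 2.17 Å. The motion at the saddle point involves both bonds: N9-C2 makes up 45% of the stretching of the two forming bonds in the imaginary mode, and N5-C1 makes up 55% of the stretching of the two forming bonds in the imaginary mode.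

Distances alone do not say how far the bonding has come, and for that question a further convention applies: the charges are IAO charges and the bond orders are of Wiberg's kind, in the IAO basis, at B3LYP-D3(BJ)/def2-SVP. The new bonds appear as N9-C2 with a bond order of 0.37 at the transition state and N5-C1 with a bond order of 0.38. Among the bonds already present in the partners, the calculation has N9-N3 with a bond order of 1.32, N3-N5 with a bond order of 1.22 and C2-C1 with a bond order of 1.51. Expressed as progress, N9-C2 has made 37% of its change in bond order, and N5-C1 has made 39% of its change in bond order. On average the two forming bonds stand at 38% of their change in bond order. At the transition state, N5-C1 and N9-C2 are about equally far along. Along the path the bonds change in one stage. On the position of the saddle point along the path, the blind forecast that the transition state would be central does not hold: this is an early transition state.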